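The reactant end of the path holds two separate molecules, and the reaction as drawn runs `Clc1ccc([C:6]#[N+:8][S-:4])cc1.c1coc([C:5]#[CH:7])n1>>Clc1ccc(-[c:6]2[n:8][s:4][c:5](-c3ncco3)[cH:7]2)cc1`.

The step drawn here, read from left to right, is a 1,3-dipolar cycloaddition of a nitrile sulfide to an alkyne.

Take the left-hand molecule, `[S-:4][N+:8]#[C:6]c1ccc(Cl)cc1`, atom by atom. A benzene ring carries a chlorine at one position and, opposite it, the carbon C6. C6 is joined by a triple bond to N8, which bears a formal positive charge. N8 is joined to S4, which bears a formal negative charge and has no further neighbour.

The second molecule, `[CH:7]#[C:5]c1ncco1`, is smaller. It has a five-membered ring holding one oxygen, one nitrogen and three carbons. On the ring carbon between oxygen and nitrogen sits C5, and C5 is joined by a triple bond to C7, the end carbon, which carries the one hydrogen of the alkyne.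

The product, `Clc1ccc(-[c:6]2[cH:7][c:5](-c3ncco3)[s:4][n:8]2)cc1`, has a new five-membered ring holding one sulfur, one nitrogen and three carbons. Walking round it from the carbon that bears the chlorinated benzene ring, the atoms run C6, N8, S4, C5, C7 and back to C6. Two bonds form: C6-C7 and S4-C5. C6-N8 and C7-C5, triple bonds on the left side of the arrow, are ring bonds on the right. The ring from the alkyne stays on C5, so that carbon stands next to sulfur in the product.

Energies and bond orders now come into play. The level is B3LYP-D3(BJ)/def2-SVP in the gas phase and the energies are given in electronic energy, unless something else is named; a barrier is counted from the complex of the two partners. Also, by bond order is meant the Wiberg bond order in the IAO basis.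

Where along the path does the transition state lie? The transition state lies at 25% of the stretch of the path in which the bonds change, and judged by how far the bond changes have come, the transition state is early.

The thing to look at in that structure is the pair of gaps C6-C7 and S4-C5, the two distances across which the new ring is to close. At 25% of the stretch of the path in which the bonds change the electronic energy at B3LYP-D3(BJ)/def2-SVP in the gas phase is 14.4 kcal/mol above the complex of the two partners, with C6-C7 at 2.40 Å (bond order 0.19), S4-C5 at 2.68 Å (0.20).

How high is the climb, counted as a barrier? The calculation gives a barrier in electronic energy above the complex of the two partners at B3LYP-D3(BJ)/def2-SVP in the gas phase that comes to 14.4 kcal/mol. Right beside it stands a barrier in electronic energy above the complex of the two partners at ωB97M-V/def2-TZVP//B3LYP-D3(BJ)/def2-SVP in the gas phase that comes to 15.9 kcal/mol.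

Do C6-C7 and S4-C5 change together, or one after the other? S4-C5 and C6-C7 are about equally far along at the transition state. Over the stretch as a whole, C6-C7 reaches half of its change at 50% of the stretch of the path in which the bonds change, and S4-C5 reaches half of its change at 52% of that stretch.

How many stages does the path have? The path has a single stage.

The next place to look at lies on the far side of the saddle point, and the items to read are again C6-C7 and S4-C5 with their bond orders. At 97% of the stretch of the path in which the bonds change the electronic energy at B3LYP-D3(BJ)/def2-SVP in the gas phase is 56.1 kcal/mol below the complex of the two partners, with C6-C7 at 1.49 Å (bond order 1.18), S4-C5 at 1.89 Å (1.05). At 97% of that stretch the path is not yet at its end: the energy there lies 19.5 kcal/mol above the minimum at the product end of the path. The calculation closes on a reaction energy in electronic energy between the minima at the two ends of the path at B3LYP-D3(BJ)/def2-SVP in the gas phase that comes to -75.6 kcal/mol. This step's reaction energy is better taken from ωB97M-V/def2-TZVP, which on the same geometries gives -84.2 kcal/mol.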